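Look at this step with me: `CO[C@@:8]1(C2CC2)[CH:4]=[CH:2][C:7]1=O>>CO/[C:8](C1CC1)=[CH:4]\[CH:2]=[C:7]=O`. As drawn, from left to right, this step is an electrocyclic ring opening of a cyclobutenone to a vinylketene. The forecaster reasoned that the substituents on C8 should set the barrier. What sits on C8? You can read it off the drawing: a methoxy group and a cyclopropyl group. The four-membered ring runs through C8, C4, C2 and C7, with a double bond between C4 and C2 and a carbonyl at C7. Which bonds must change? C7-C8 breaks, C4-C8 rises to a double bond, C7-C2 rises to a double bond, and C2-C4 drops to a single bond.

Now follow the forecaster's thinking about rotation. The forecaster inferred from the drawn product that the methoxy group would rotate inward and the cyclopropyl group outward. The forecaster argued that a methoxy group would stabilize the opening when rotating outward and destabilize it when rotating inward. It judged the sense of rotation here to be the electronically less comfortable one. The forecaster expected a barrier above that of an unsubstituted cyclobutenone, and it reasoned that the outward cyclopropyl group would offer some mild stabilization.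

What about the look of the transition state? The forecaster pictured the ring bond stretched from its normal length, and it expected the new double bonds to be only partly formed. The forecaster concluded that the transition state would be central.

Now you can turn to the calculation. For everything that comes next, the level is M06-2X/def2-TZVP//B3LYP-D3(BJ)/def2-SVP in the gas phase and the energies are given in electronic energy with zero-point energy, unless something else is named; a barrier is counted from the minimum at the reactant end of the path. How high is the climb? The calculation gives a barrier of 31.9 kcal/mol in electronic energy with zero-point energy above the minimum at the reactant end of the path at M06-2X/def2-TZVP//B3LYP-D3(BJ)/def2-SVP in the gas phase. The blind forecast of 31.0 kcal/mol for the barrier in electronic energy with zero-point energy above the minimum at the reactant end of the path at M06-2X/def2-TZVP//B3LYP-D3(BJ)/def2-SVP in the gas phase lies 0.9 kcal/mol under the calculated value and counts as a hit.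

What form does the path take? The path runs in one stage. Across the whole step you get a reaction energy in electronic energy with zero-point energy between the minima at the two ends of the path at M06-2X/def2-TZVP//B3LYP-D3(BJ)/def2-SVP in the gas phase that comes to -8.9 kcal/mol.

Next, the ring bond itself. The optimised structures have C7-C8 at 1.59 Å at the reactant end of the path and C7-C8 at 2.11 Å at the transition state. The forecast of 2.10 Å for C7-C8 is 0.01 Å shorter than the calculated value and counts as a hit.

Now look at the electrons. By bond order is meant the Wiberg bond order in the IAO basis, by charge the IAO charge, at B3LYP-D3(BJ)/def2-SVP. What happens at the two ends of the breaking bond? The calculation assigns a charge of 0.34 e on C7 at the reactant end of the path and a charge of 0.35 e on C7 at the transition state. The matching pair is a charge of 0.18 e on C8 at the reactant end of the path and a charge of 0.15 e on C8 at the transition state.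

How far have the bonds come? You read a bond order of 0.39 for C7-C8 and a bond order of 1.24 for C4-C8. The other two bonds carry a bond order of 1.33 for C7-C2 and a bond order of 1.43 for C2-C4. C7-C8 has made 58% of its change in bond order. The blind forecast that the transition state would be central holds: the saddle point is central.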